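`C[C:5](=[O:8])/[CH:7]=[C:2](/CC#N)[CH3:4]`

H4-O8 is the bond to make and H4-C4 the bond to break in `C[C:5](=[O:8])/[CH:7]=[C:2](/CC#N)[CH3:4]>>C/[C:5]([OH:8])=[CH:7]/[C:2](CC#N)=[CH2:4]`.

As drawn, from left to right, this step is a [1,5] sigmatropic shift of hydrogen from a methyl group, cis to the carbonyl group, to the oxygen of an enone or enal, giving a dienol.

What is the reactant? It is an enone. C5 carries the carbonyl oxygen O8 and a methyl group, and it is joined to C7. C7 bears one hydrogen and is double-bonded to C2. C2 carries a cyanomethyl group and the methyl carbon C4, which holds H4.

How are the two reacting ends linked? C4 and O8 are connected through C2, C7 and C5, and this chain holds the drawn bonds that change.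

Which drawn bonds change along that chain? C5-O8 drops to a single bond and C7-C5 rises to a double bond. C2-C7 drops to a single bond and C4-C2 rises to a double bond.

What is new in the product? The dienol `[CH2:4]=[C:2](/[CH:7]=[C:5](/C)[OH:8])CC#N` has a hydroxyl group at C5, made of O8 and H4, and C4 is now a methylene end on C2.

Measured from the reactant at its lowest located minimum, the two barriers share one level, B3LYP-D3(BJ)/def2-SVP, which also gave geometries and harmonic frequencies; the gas counts as ideal, 1 atm, 298.15 K; in this class one molecule passes through the saddle point.

Zero-point energy, thermal enthalpy and entropy all change on the way up; the first two changes, and minus the temperature times the third, make the electronic barrier a free energy of activation.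

-1.6 kcal/mol: that is the correction of this step, whose barrier is 27.8 kcal/mol in electronic energy and 26.2 kcal/mol in free energy.

-1.6 kcal/mol is the median correction over 225 of the class's steps, and -2.0 kcal/mol to -1.2 kcal/mol holds four in five of them; the step told here lies inside that range.

Once 1.6 kcal/mol was taken off, the electronic barrier came within the margin, 0.4 kcal/mol, of the barrier in free energy in at least four of five counted steps; estimate a further step likewise.

27.8 kcal/mol less 1.6 kcal/mol leaves 26.2 kcal/mol; computed: 26.2 kcal/mol; the gap, 0.0 kcal/mol, lies inside the margin.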